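`COC(OC)[N+:3](=[CH2:5])[CH-:1][CH:6]=[C:8](C)[CH3:2]>>COC(OC)[N:3]([CH3:5])/[CH:1]=[CH:6]\[C:8](C)=[CH2:2]`

`C[C:8](=[CH:6][CH-:1][N+:3](c1ccc([N+](=O)[O-])cc1)=[CH2:5])[CH3:2]>>C[C:8](/[CH:6]=[CH:1]\[N:3](c1ccc([N+](=O)[O-])cc1)[CH3:5])=[CH2:2]`

One class holds both reactions shown: taken from left to right as drawn, either one is a [1,6] shift of hydrogen from a methyl group, cis to the dipole on the far carbon of the vinyl group, to the methylene end of a vinyl azomethine ylide, giving an N-methyl-1-aminodiene.

One group on N3 is the single change between the two drawings: the dimethoxymethyl member has a dimethoxymethyl group there, the 4-nitrophenyl member a 4-nitrophenyl group. On the left-hand side of each reaction stands the vinyl azomethine ylide. N3 carries a formal plus charge and a double bond to the methylene carbon C5, and its neighbour C1 carries a formal minus charge and one hydrogen. C1 is joined to C6, C6 is double-bonded to C8, and C8 bears two methyl groups, one of which is C2 with its hydrogen H2. On the right-hand side stands the diene. N3 is a neutral amine nitrogen, C5 is a methyl group on it, and C1 bears no formal charge. The H2-C5 bond forms and the H2-C2 bond breaks. C6-C1 and C2-C8 rise to double bonds; C8-C6 and N3-C5 drop to single bonds. The changed group sits directly on N3 on both sides, and N3 is an atom whose bonds change. The dimethoxymethyl group is joined to N3 through the carbon that bears its two methoxy oxygens. The 4-nitrophenyl group is joined to N3 through a ring carbon, and its nitro group stands further off, at the para position of the ring.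

Which member has the lower, that is the more negative, reaction energy is said only for differences above 1.0 kcal/mol; reactants and products keep their gas-phase structures, and the solvent model is applied to these in a single-point calculation; either member's reaction energy is a difference between the reactant and the product, each at its lowest located minimum: right-hand side less left-hand side; the level B3LYP-D3(BJ)/def2-SVP and electronic energy are common to the four reaction energies.

In the gas phase the dimethoxymethyl member shows a reaction energy of -23.2 kcal/mol, the 4-nitrophenyl member one of -28.4 kcal/mol; the two differ by 5.2 kcal/mol, with the 4-nitrophenyl member the lower.

The reaction energies in a conductor-like polarizable continuum model of acetonitrile are -22.8 kcal/mol (the dimethoxymethyl member) and -29.7 kcal/mol (the 4-nitrophenyl member); the two differ by 6.9 kcal/mol, with the 4-nitrophenyl member the lower.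

The difference, the 4-nitrophenyl member's reaction energy less the dimethoxymethyl member's, is itself a reaction energy: that of a formal exchange, the 4-nitrophenyl member's reaction run forwards and the dimethoxymethyl member's run backwards.

The shifts from the gas phase to the conductor-like model of acetonitrile are +0.4 kcal/mol (the dimethoxymethyl member) and -1.3 kcal/mol (the 4-nitrophenyl member): the difference goes from -5.2 kcal/mol to -6.9 kcal/mol, a change of 1.7 kcal/mol.

In this class, where 58 pairs of 63 reactions are counted, the median shift of a reaction energy is 0.8 kcal/mol in size, the median change of a difference 1.3 kcal/mol; eight in ten differences change by 2.0 kcal/mol or less; 51 pairs can be ranked in the gas phase, and in the conductor-like model of acetonitrile the ranking is unchanged in 51, reversed in none and lost, as too close, in none; this pair was itself counted for the class.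

For one more pair from the class, carry the difference in the gas phase over unchanged; eight times out of ten the difference in the conductor-like model of acetonitrile lies within 2.0 kcal/mol of that; the lower member stays the lower in 51 of 51 pairs that can be ranked; in this class one reaction energy alone shifts no more than a difference changes: 0.8 kcal/mol against 1.3 kcal/mol in the median; what is measured is the change of medium, not the error of the continuum model.

In this pair the difference changes by 1.7 kcal/mol, within the rule's 2.0 kcal/mol; and the 4-nitrophenyl member keeps the lower reaction energy from the gas phase to the conductor-like model of acetonitrile.

How often such an estimate holds was counted on some computed cases of the class; for further cases it may hold less often.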